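`C/[N:3]=[N+:2](\C)[N-:5]c1ccccc1Cl.[CH:1]#[CH:9]`

Five atoms make up the ring in which the bonds change: N3, N2 and N5 of an open chain of three nitrogens, and C1 and C9 of ethyne. The reaction as drawn is `C/[N:3]=[N+:2](\C)[N-:5]c1ccccc1Cl.[CH:1]#[CH:9]>>C[N:3]1[N:2](C)[N:5](c2ccccc2Cl)[CH:9]=[CH:1]1`. The nitrogen compound is `C/[N:3]=[N+:2](\C)[N-:5]c1ccccc1Cl`. At one end of its chain, N3 carries a methyl group and is doubly bonded to N2. The central atom, N2, carries the second methyl group and a formal positive charge. At the other end, N5 carries a formal negative charge and a chlorophenyl group. The chlorine atom of that group stands on the benzene ring carbon next to the carbon bonded to N5. The partner is ethyne, `[CH:1]#[CH:9]`, a molecule of two carbons joined by a triple bond, each carbon bearing one hydrogen atom and no other group. Two bonds form, one at each end of the nitrogen chain: N3-C1 forms at the methyl-bearing end, and N5-C9 forms at the aryl-bearing end. N3-N2 drops to a single bond, and C1-C9 drops to a double bond. No bond breaks as drawn. The product is `C[N:3]1[N:2](C)[N:5](c2ccccc2Cl)[CH:9]=[CH:1]1`, a neutral molecule with no formal charges. Its ring has five members, three nitrogens in a row and two carbons, and its one ring double bond joins the two carbons. In this ring, the methyl group on N3 stands on the nitrogen bonded to C1, and the methyl group on N2 stands on the central nitrogen. The chlorophenyl group stays on N5, the nitrogen bonded to C9. The two hydrogen atoms from ethyne remain on C1 and C9.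

A card of this reaction's class is counted over 36 reactions that we have computed ourselves, each with a path that joins its two ends; each is, as drawn, a 1,3-dipolar cycloaddition of an azimine to an alkyne; all of them pair an azimine with an internal alkyne or ethyne. The level is ωB97M-V/def2-TZVP//B3LYP-D3(BJ)/def2-SVP in the gas phase, the energies are electronic, and a barrier counts from the separated molecules. The card's median barrier is 13.7 kcal/mol, and eight of ten of its barriers lie between 8.0 kcal/mol and 21.5 kcal/mol. The card's test on itself: each member is left out in turn and given the median of the others; the mean absolute error is 3.5 kcal/mol, and 53% of the estimates lie within two kcal/mol. Made without this reaction, the estimate is 13.5 kcal/mol. Computed for this reaction itself, the barrier is 21.0 kcal/mol. Among the card's barriers this one lies inside the span that holds eight of ten. The estimate is 7.5 kcal/mol too low; this miss is larger than the card's mean error, 3.5 kcal/mol. At the saddle point, N3-C1 measures 2.08 Å to 2.20 Å in eight of ten of the card's reactions, 2.16 Å by the card's estimate and 2.06 Å in the calculation; N5-C9 measures 2.12 Å to 2.22 Å in eight of ten of the card's reactions, 2.19 Å by the card's estimate and 2.19 Å in the calculation. By how far its bonds have changed, this is an early transition state.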